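Take a look at the two partners before anything else. On one side you have the nitrone `COC(=O)C[N+:6](=[CH2:2])[O-:1]`. Its C2 is a methylene end, N6 carries a formal positive charge and a chain ending in the ester group, and O1 carries a formal negative charge. On the other side stands the alkyne `FC(F)[C:3]#[CH:4]`. Its C3 bears the difluoromethyl group, and C4 bears a hydrogen. The two ends of the triple bond differ, and the two ends of the nitrone differ as well. What does that give you? Two ways of laying one molecule on the other.

One way is the substituted carbon at oxygen path: `COC(=O)C[N+:6](=[CH2:2])[O-:1].FC(F)[C:3]#[CH:4]>>COC(=O)C[N:6]1[CH2:2][CH:4]=[C:3](C(F)F)[O:1]1`. Here C2-C4 forms and O1-C3 forms, and the difluoromethyl group ends up on the ring carbon bonded to O1. The other way is the substituted carbon at carbon path: `COC(=O)C[N+:6](=[CH2:2])[O-:1].FC(F)[C:3]#[CH:4]>>COC(=O)C[N:6]1[CH2:2][C:3](C(F)F)=[CH:4][O:1]1`. Here C2-C3 forms and O1-C4 forms, and the difluoromethyl group ends up on the ring carbon bonded to C2. Each product is a five-membered ring with N6 and O1 next to each other and a double bond between C3 and C4.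

Which way round should the partners meet? Suppose you had only the structures to go on, as a forecaster did. The forecaster thought that the difluoromethyl group would polarise the triple bond only mildly. The forecaster reasoned that both frontier orbitals of the alkyne would have their larger lobe on C4. It expected the accepting orbital of the dipole to sit on C2, and it expected O1 to be the nucleophilic end. Pairing C4 with C2 would then leave O1 to attach to C3. The forecaster argued that C2-C4 would join the two least encumbered positions. On the rival path the difluoromethyl group would stand close to the forming carbon-carbon bond, and the forecaster mistakenly thought that it would also sit next to the chain on N6, though C2 lies between C3 and N6. The forecaster expected that both lines of argument would point the same way. The forecaster expected that the substituted carbon at oxygen path would have the lower barrier.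

Now the energies. Energies are given in electronic energy at ωB97M-V/def2-TZVP//B3LYP-D3(BJ)/def2-SVP in the gas phase, unless something else is named, and a barrier is counted from the separated molecules. The blind forecast that the substituted carbon at oxygen path would have the lower barrier does not hold: the barrier in electronic energy above the separated molecules at ωB97M-V/def2-TZVP//B3LYP-D3(BJ)/def2-SVP in the gas phase on the substituted carbon at carbon path, 7.5 kcal/mol, and that on the substituted carbon at oxygen path, 6.6 kcal/mol, are about the same.

How far apart are the two? The barrier in electronic energy above the separated molecules at ωB97M-V/def2-TZVP//B3LYP-D3(BJ)/def2-SVP in the gas phase of the substituted carbon at oxygen path and that of the substituted carbon at carbon path lie 0.9 kcal/mol apart, which counts as about the same. The substituted carbon at oxygen path and the substituted carbon at carbon path lie too close to name a winner.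

What do you find at the far end of each path, once the ring is closed? The reaction energy in electronic energy between the separate, relaxed molecules of the two sides at ωB97M-V/def2-TZVP//B3LYP-D3(BJ)/def2-SVP in the gas phase on the substituted carbon at oxygen path, -57.3 kcal/mol, is higher than that on the substituted carbon at carbon path, -59.2 kcal/mol.

Let us now go to the saddle points themselves. By bond order is meant the Wiberg bond order in the IAO basis, by charge the IAO charge, at B3LYP-D3(BJ)/def2-SVP. Where do the two transition states stand on their paths? The transition state is early in both paths, and the two paths are about the same in the mean share of their change in bond order that the two forming bonds have made, the charge on C2 and the charge on O1, all at the transition state.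

Now turn to what differs between them, starting with how evenly the two new bonds build up. The synchronicity at the transition state of the substituted carbon at oxygen path, 0.88, is smaller than that at the transition state of the substituted carbon at carbon path, 0.99. C2-C3 and O1-C4 are about equally far along at the transition state of the substituted carbon at carbon path.

What about the two alkyne carbons, C3 and C4, at each saddle point? The substituted carbon at oxygen path shows -0.22 e on C4 at the transition state of the substituted carbon at oxygen path, beside -0.03 e on C3. The substituted carbon at carbon path shows -0.15 e on C3 at the transition state of the substituted carbon at carbon path, beside -0.12 e on C4.

And a second pair of barriers to set beside the first? The barrier in electronic energy above the separated molecules at B3LYP-D3(BJ)/def2-SVP in the gas phase on the substituted carbon at oxygen path, 0.8 kcal/mol, is lower than that on the substituted carbon at carbon path, 2.4 kcal/mol.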